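`C1C2(C[C@@H:4]2[C:5]([N:6]2[CH2:1]Cc3nc(sc3[CH2:3]2)C#Cc2ccccc2)=[O:2])CC1`

The bond C5-N6 is what moves in `C1C2(C[C@@H:4]2[C:5]([N:6]2[CH2:1]Cc3nc(sc3[CH2:3]2)C#Cc2ccccc2)=[O:2])CC1`, and your question was what that turn costs. What happens here is a rotation around the carbon-nitrogen bond of a tertiary amide. On the carbonyl side, C5 carries O2 and C4, and C4 belongs to a cyclopropane ring joined through a spiro carbon to a cyclobutane. On the other side, N6 carries C1 and C3, the ring methylenes of the saturated ring fused to a thiazole that bears a phenylethynyl group. The source of the geometries and energies is OrbMol v2, a neural network potential.

A forecaster, shown only the drawing and the motion, reasoned from those alone. The forecaster reasoned that C5-N6 was an amide bond with partial double-bond character, and that turning it broke the overlap between the nitrogen lone pair and the carbonyl, a substantial cost for an isolated molecule. That cost seemed likely to sit toward the lower part of the usual range, as the strained cyclopropane on C4 donated electron density into the carbonyl in competition with nitrogen, and the branched acyl group crowded the planar start, which twisting relieved. The electron-poor thiazole, pulling weakly on C3, was thought to trim nitrogen donation only a little. The planar forms at either end differed only in which methylene faced oxygen, and as those methylenes were alike in size, the forecaster placed the end just above the start. At the transition state, the forecaster pictured nitrogen pyramidalising while the bond lost its double-bond character and stretched.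

Here is what the calculation found, beginning with the groups on N6. C1 and C3 trade places: C1 is on the side of O2 at the start, C3 at the end. The dihedral angle O2-C5-N6-C1 passes from about 0° at the start to 61° at the saddle and to about -160° at the end. At the start the dihedral angle O2-C5-N6-C3 is about -165°, at the transition state -61°, at the end about -10°.

Now turn to the bond lengths. C5-N6 is 1.37 Å at the start, 1.45 Å at the transition state and 1.38 Å at the end. On the axis at the saddle point the forecaster gave 1.44 Å, which is 0.01 Å too short. C5-C4 is 1.50 Å at the start, 1.47 Å at the saddle point and 1.49 Å at the end. C5-O2 is 1.21 Å in the transition structure, against 1.22 Å at the start and 1.22 Å at the end.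

The shape at N6 comes next. The total of the bond angles around N6 reads about 330° at the saddle, against 358° at the start and 352° at the end. At the saddle point both groups on N6 lean toward O2, one on each face of the carbonyl plane. Just one of the two ways over the top was computed.

Last comes the energy, the answer to your question. Numbers mean gas-phase electronic energy, measured from the starting minimum. The turn costs a climb of 12.9 kcal/mol to the saddle point. The path started from one initial conformer. For the barrier the guess stood at 15.5 kcal/mol, 2.6 kcal/mol too high. The end lies 1.7 kcal/mol below the start. The guess for the end minus the start, 0.2 kcal/mol, lay 1.9 kcal/mol too high. The potential imitates ωB97M-V/def2-TZVPD.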